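The bonds we have to name on the board in `C[C:5]#[N+:3][C-:10](c1cccc(C#N)c1)[CH:4]=[C:1](C)[CH3:6]>>C/[CH:5]=[N:3]/[C:10](c1cccc(C#N)c1)=[CH:4]\[C:1](C)=[CH2:6]` are H6-C5, which forms, and H6-C6, which breaks. The step drawn here, read from left to right, is a [1,6] shift of hydrogen from a methyl group, cis to the dipole on the far carbon of the vinyl group, to the nitrile carbon of a C-vinyl nitrile ylide, giving a 2-azatriene. So H6 leaves C6, a methyl carbon on C1, and lands on C5, the carbon that is joined to N3 and carries a methyl group of its own.

Let us follow the chain between those two carbons as drawn. C6-C1 rises to a double bond, C1-C4 drops to a single bond, C4-C10 rises to a double bond and N3-C5 drops from a triple to a double bond. The reactant carries a formal positive charge on N3 and a formal negative charge on C10, and the product carries no formal charges. C10 keeps its aryl ring with the cyano group on both sides of the arrow, and the second methyl group on C1 stays where it is.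

We now have three questions on the board. How high is the saddle point above the reactant? What becomes of that figure when we pass from one kind of energy to the next? And what becomes of it when we hold the geometries and change the method?

Before any figure, we fix our convention. The setting, unless another is named: electronic energy, ωB97M-V/def2-TZVP//B3LYP-D3(BJ)/def2-SVP, the gas phase, with a barrier measured from the reactant at its lowest located minimum. For this step the calculation finds a barrier of 14.0 kcal/mol above the reactant at its lowest located minimum, in electronic energy at ωB97M-V/def2-TZVP//B3LYP-D3(BJ)/def2-SVP in the gas phase.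

Now we walk through the kinds of energy, one at a time. Zero-point energy comes in next, and with it we reach a barrier of 11.5 kcal/mol above the reactant at its lowest located minimum, in electronic energy with zero-point energy at ωB97M-V/def2-TZVP//B3LYP-D3(BJ)/def2-SVP in the gas phase. Enthalpy goes on the board as a barrier of 10.7 kcal/mol above the reactant at its lowest located minimum, in enthalpy at ωB97M-V/def2-TZVP//B3LYP-D3(BJ)/def2-SVP in the gas phase. The free energy of activation is the difference in Gibbs free energy between the saddle point and the reactant, the quantity that stands in the exponent of a rate expression. Here the calculation arrives at a barrier of 12.8 kcal/mol above the reactant at its lowest located minimum, in free energy (harmonic, 1 atm) at ωB97M-V/def2-TZVP//B3LYP-D3(BJ)/def2-SVP in the gas phase. The low modes get their own treatment, which brings us to a barrier of 12.3 kcal/mol above the reactant at its lowest located minimum, in free energy (low modes after Grimme, 1 atm) at ωB97M-V/def2-TZVP//B3LYP-D3(BJ)/def2-SVP in the gas phase. Last comes the standard state, where we note a barrier of 12.8 kcal/mol above the reactant at its lowest located minimum, in free energy (harmonic, 1 M) at ωB97M-V/def2-TZVP//B3LYP-D3(BJ)/def2-SVP in the gas phase and a barrier of 12.3 kcal/mol above the reactant at its lowest located minimum, in free energy (low modes after Grimme, 1 M) at ωB97M-V/def2-TZVP//B3LYP-D3(BJ)/def2-SVP in the gas phase.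

Now we keep the structures as they stand and change the method alone. With the saddle point and the minima on both sides kept as optimised at B3LYP-D3(BJ)/def2-SVP, the barrier in electronic energy above the reactant at its lowest located minimum in the gas phase comes to 11.0 kcal/mol at B3LYP-D3(BJ)/def2-SVP, 12.4 kcal/mol at B3LYP-D3(BJ)/def2-TZVP, 11.9 kcal/mol at ωB97X-D/def2-SVP and 14.0 kcal/mol at ωB97M-V/def2-TZVP. We write two shifts beside that line. In electronic energy in the gas phase, the change from B3LYP-D3(BJ)/def2-SVP to B3LYP-D3(BJ)/def2-TZVP//B3LYP-D3(BJ)/def2-SVP raises the barrier, counted from the reactant at its lowest located minimum, by 1.4 kcal/mol. In electronic energy in the gas phase, the change from B3LYP-D3(BJ)/def2-SVP to ωB97X-D/def2-SVP//B3LYP-D3(BJ)/def2-SVP moves the barrier, counted from the reactant at its lowest located minimum, by 0.9 kcal/mol: the two values count as about the same.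

The step leads to the product `C=C(C)/C=C(\N=C\C)c1cccc(C#N)c1`. The path carries a reaction energy that comes to -15.7 kcal/mol between the minima at the two ends of the path, in electronic energy at B3LYP-D3(BJ)/def2-SVP in the gas phase. It also carries a reaction energy that comes to -21.8 kcal/mol between the minima at the two ends of the path, in electronic energy at ωB97M-V/def2-TZVP//B3LYP-D3(BJ)/def2-SVP in the gas phase.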